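`Br[C:2]#[N+:9][O-:5].CCS(=O)(=O)[C:1]#[N:4]`

Take the ring of five atoms in which the bonds change, C1, O5, N9, C2 and N4, in the reaction as drawn: `Br[C:2]#[N+:9][O-:5].CCS(=O)(=O)[C:1]#[N:4]>>CCS(=O)(=O)[c:1]1[o:5][n:9][c:2](Br)[n:4]1`. As drawn, from left to right, this step is a 1,3-dipolar cycloaddition of a nitrile oxide to a cyano group.

What do you have on the left? The first molecule, `[O-:5][N+:9]#[C:2]Br`, is the nitrile oxide, with C2 triple-bonded to N9, a formal positive charge on N9 and a formal negative charge on O5. The second molecule, `CCS(=O)(=O)[C:1]#[N:4]`, is ethylsulfonyl cyanide, and its cyano group has C1 triple-bonded to N4. And on the right? You find one molecule, `CCS(=O)(=O)c1nc(Br)no1`, an oxadiazole that holds all five of those atoms in its ring.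

Which bonds are new? C2-N4 forms, and O5-C1 forms. Which bonds are gone? As drawn, no bond breaks. C2-N9 drops to a double bond, and N4-C1 drops to a double bond. What becomes of the formal charges? N9 and O5 carry none in the ring. What sits at the two carbons? You see a bromine atom on C2 and an ethylsulfonyl group on C1, attached through its sulfur. Notice the direction of the addition: the oxygen of the nitrile oxide bonds to the carbon with the sulfonyl group, and the nitrogen of the cyano group bonds to the carbon with the bromine.

Geometries, harmonic frequencies and energies are all computed at B3LYP-D3(BJ)/def2-SVP in the gas phase; the two reaction energies told here are taken between the separate, relaxed molecules of the two sides, as the product side's energy less the reactant side's; throughout this class two molecules become one. In electronic energy the reaction energy is -62.2 kcal/mol, with zero-point energy -58.5 kcal/mol: this step's correction comes to +3.7 kcal/mol. Zero-point energy is what vibrations hold even at absolute zero; one molecule made from two has more vibrations than the two had together. Leaving the class aside and counting all 22,029 computed steps in which two molecules become one, none larger than 28 non-hydrogen atoms, the correction has a median of +4.5 kcal/mol, and four in five lie between +3.4 kcal/mol and +5.6 kcal/mol; without a class to go by, the estimate is the electronic reaction energy plus 4.5 kcal/mol, give or take 1.1 kcal/mol. That count is mostly of cycloadditions, though, and a whole class of any kind can lie outside its margin. In this one class 66 steps are counted: median correction +4.1 kcal/mol, four fifths of them between +3.7 kcal/mol and +5.3 kcal/mol; the step told here stands at the lower end of that range. On a further step of the class the estimate of the reaction energy with zero-point energy is its electronic reaction energy plus 4.1 kcal/mol, give or take 1.2 kcal/mol (how far that range reaches from its median); both margins are on the correction between the two kinds of energy, neither on the level's own error. Worked on this step, the rule by the count of molecules gives -57.7 kcal/mol; computed: -58.5 kcal/mol; 0.8 kcal/mol apart, inside the count's margin of 1.1 kcal/mol. The class's rule yields -62.2 kcal/mol plus 4.1 kcal/mol, that is -58.1 kcal/mol, and leaves 0.4 kcal/mol to the computed -58.5 kcal/mol: inside the class's margin of 1.2 kcal/mol; here the class's rule comes nearer.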